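A chlorine on one carbon and a methoxy-substituted benzene ring on its neighbour: those are the groups at the reacting atoms in `COc1ccc([CH2:7][C:5][Cl:4])cc1>>COc1ccc(/[CH:7]=[CH:5]\[Cl:4])cc1`. The step drawn here, read from left to right, is a 1,2-shift of hydrogen in a singlet carbene.

The reactant has a side chain of two carbons on the benzene ring, and the methoxy group stands on the ring position opposite that chain. C7, the carbon attached directly to the ring, is a methylene carbon. It bears the ring, C5, H7 and a second hydrogen, four bonds in all. C5 is the carbene carbon. It bears C7 and Cl4 and carries no hydrogen, and in the drawing it has two bonds where C7 has four. The chlorine is therefore the one substituent sitting directly on the carbene carbon, and the ring sits on the carbon that supplies the hydrogen.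

H7 is the atom that moves. The bond H7-C7 breaks and the new bond H7-C5 forms, so this hydrogen passes from C7 to the neighbouring carbon C5. In the same step C7-C5, a single line in the reactant, rises to a double bond. C5-Cl4 is drawn as a single line on both sides, and Cl4 stays on C5. The benzene ring and the methoxy group are drawn the same on both sides.

The product, `COc1ccc(/[CH:7]=[CH:5]\[Cl:4])cc1`, is new in its double bond C7-C5: C7 now bears the ring and one hydrogen, and C5 now bears the former H7 and Cl4.

Both barriers are electronic energies in the gas phase, counted from the reactant at its lowest located minimum, on geometries from B3LYP-D3(BJ)/def2-SVP. Between B3LYP-D3(BJ)/def2-SVP and ωB97M-V/def2-TZVP this step's barrier moves by +1.1 kcal/mol: from 8.2 kcal/mol to 9.3 kcal/mol. Among the 117 steps of its class computed alike the median move is +0.8 kcal/mol; between -0.7 kcal/mol and +2.2 kcal/mol lie eight of ten: this step lies inside that span. A next step of this class computed alike: its barrier at B3LYP-D3(BJ)/def2-SVP plus the class's median, give or take 1.5 kcal/mol, is what to expect at ωB97M-V/def2-TZVP: it held in eight of ten or more of these steps. For this step the sum is 9.0 kcal/mol and the barrier at ωB97M-V/def2-TZVP 9.3 kcal/mol: 0.3 kcal/mol apart, within the allowance; without the median added the miss is 1.1 kcal/mol; this step is itself among the 117 steps counted.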